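`C/[N+:8]([CH2-:3])=[CH:6]/[C:1](C)=O.FC(F)(F)[CH:7]=[CH2:9]>>C[N:8]1[CH2:3][C@H:7](C(F)(F)F)[CH2:9][C@H:6]1[C:1](C)=O`

`C/[N+:8]([CH2-:3])=[CH:6]/[C:1](C)=O.C[Se][CH:7]=[CH2:9]>>C[Se][C@@H:7]1[CH2:3][N:8](C)[C@@H:6]([C:1](C)=O)[CH2:9]1`

Taken from left to right as drawn, each of the two reactions is a 1,3-dipolar cycloaddition of an azomethine ylide to an alkene.

In both the trifluoromethyl member and the methylseleno member, the left-hand side holds the same azomethine ylide, `C/[N+:8]([CH2-:3])=[CH:6]/[C:1](C)=O`. Its C3 is a methylene end with a formal negative charge, N8 carries a formal positive charge and a methyl group, and C6 is doubly bonded to N8 and bears an acetyl group through C1. Beside it stands an alkene with one substituent, `FC(F)(F)[CH:7]=[CH2:9]` in the trifluoromethyl member and `C[Se][CH:7]=[CH2:9]` in the methylseleno member; C7 is its substituted carbon and C9 its methylene end. Each right-hand side is one neutral molecule built on a saturated five-membered ring with one nitrogen atom. The new bonds are C6-C9 and C3-C7, and they close that ring through N8. C9-C7 drops to a single bond, and the carbon-nitrogen double bond of the ylide also becomes single; no link between two atoms is gone. The one group changed is the substituent on C7: a trifluoromethyl group, attached through its carbon, or a methylseleno group, attached through selenium. On the left it sits on an alkene carbon; on the right it sits on the ring carbon between C3 and C9. On both sides, then, it stands directly on an atom whose bonds change.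

Neither the kind of energy nor the medium changes: each number is an electronic reaction energy in the gas phase; lower means more negative or less positive, and a lower member is named only where the two differ by more than 1.0 kcal/mol; for both members the reaction energy is taken between the separate, relaxed molecules of the two sides, right-hand side less left-hand side; the structures of reactants and products were optimised once, at B3LYP-D3(BJ)/def2-SVP, and both levels use them.

At B3LYP-D3(BJ)/def2-SVP the reaction energy of the trifluoromethyl member is -54.0 kcal/mol and that of the methylseleno member -49.8 kcal/mol: a difference of 4.2 kcal/mol, and the trifluoromethyl member lies lower.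

The reaction energies at ωB97M-V/def2-TZVP are -59.1 kcal/mol (the trifluoromethyl member) and -56.3 kcal/mol (the methylseleno member); the trifluoromethyl member's reaction energy is the lower of the two, by 2.8 kcal/mol.

The difference, the methylseleno member's reaction energy less the trifluoromethyl member's, is itself a reaction energy: that of a formal exchange, the methylseleno member's reaction run forwards and the trifluoromethyl member's run backwards.

Putting ωB97M-V/def2-TZVP in place of B3LYP-D3(BJ)/def2-SVP shifts the trifluoromethyl member's reaction energy by -5.1 kcal/mol and the methylseleno member's by -6.5 kcal/mol; the difference between the two changes by 1.4 kcal/mol, from +4.2 kcal/mol to +2.8 kcal/mol.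

In this class, where 603 pairs of 487 reactions are counted, the median shift of a reaction energy is 6.5 kcal/mol in size, the median change of a difference 0.8 kcal/mol; eight in ten differences change by 1.4 kcal/mol or less; ranking is possible at B3LYP-D3(BJ)/def2-SVP for 488 pairs: at ωB97M-V/def2-TZVP the ranking comes out the same in 442, opposite in 2, too close to call in 44; this pair was itself counted for the class.

If a pair is a new one of this class, estimate the difference at ωB97M-V/def2-TZVP by the one at B3LYP-D3(BJ)/def2-SVP; eight times out of ten the two lie within 1.4 kcal/mol; of the 488 ranked pairs the ranking survives in 442; one reaction energy alone shifts by 6.5 kcal/mol in the median, at least double the 0.8 kcal/mol of a difference; whether either level is right in itself, these counts do not say.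

For this pair the rule is off by 1.4 kcal/mol, a miss within the 1.4 kcal/mol that covers eight pairs in ten; at B3LYP-D3(BJ)/def2-SVP as at ωB97M-V/def2-TZVP, the lower reaction energy belongs to the trifluoromethyl member.

How often such an estimate holds was counted on some computed cases of the class; for further cases it may hold less often.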